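`C[N-:8][N+:4]#[C:7]C(F)(F)F.N#C/[CH:2]=[CH:5]\C#N`

A trifluoromethyl group sits on C7 and a methyl group on N8 of the nitrile imine `C[N-:8][N+:4]#[C:7]C(F)(F)F`, and one cyano group and one hydrogen sit on each of C2 and C5 of the alkene `N#C/[CH:2]=[CH:5]\C#N`; the product drawn for this pair is `C[N:8]1[N:4]=[C:7](C(F)(F)F)[C@@H:2](C#N)[C@H:5]1C#N`. The step drawn here, read from left to right, is a 1,3-dipolar cycloaddition of a nitrile imine to an alkene. In the nitrile imine, the three atoms N8, N4 and C7 form an open chain. N8 carries the formal negative charge and, beside its methyl group, is bound to N4. N4 carries the formal positive charge and is joined to C7 by a triple bond. C7 has the trifluoromethyl group as its one further substituent, and each end of the chain thus bears one group. In the alkene, C2 and C5 are joined by a double bond, and the two cyano groups are drawn cis across it. Each alkene carbon bears the same pair of substituents. Two bonds form in this step: C7-C2 joins the carbon end of the chain to one alkene carbon, and N8-C5 joins the nitrogen end to the other. C2-C5 drops to a single bond. The product holds a new five-membered ring of N8, N4, C7, C2 and C5 and carries no formal charges. In it, N4 and C7 are linked by a double bond, N8 is a ring nitrogen that keeps its methyl group, C7 keeps its trifluoromethyl group, and C2 and C5 are stereocentres, each with its cyano group and one hydrogen. Geometries from B3LYP-D3(BJ)/def2-SVP; on them electronic energies in the gas phase, barriers from the complex of the two partners. At B3LYP-D3(BJ)/def2-SVP the saddle point lies 2.8 kcal/mol below the separated molecules and above the complex to which they first bind, 8.5 kcal/mol below them: the barriers here count from that complex. One caution: in a basis of this size each partner borrows the other's basis functions once the two are close, which lowers the complex and the transition state by a few kcal/mol against the separated molecules (basis-set superposition). This step's barrier is 5.7 kcal/mol at B3LYP-D3(BJ)/def2-SVP and 7.8 kcal/mol at B3LYP-D3(BJ)/def2-TZVP: it moves by +2.1 kcal/mol. Eight of ten of the 285 steps of its class computed alike show a move between +0.1 kcal/mol and +1.5 kcal/mol, with a median of +0.7 kcal/mol: this step lies over the upper end of that span. In eight of ten or more of these steps the class's median, added to the barrier at B3LYP-D3(BJ)/def2-SVP, gave the barrier at B3LYP-D3(BJ)/def2-TZVP to within 0.8 kcal/mol: on a next step of the class computed alike allow for that much. On this step itself 5.7 kcal/mol with the median added gives 6.4 kcal/mol, 1.4 kcal/mol from the 7.8 kcal/mol at B3LYP-D3(BJ)/def2-TZVP: outside that allowance; with nothing added the two barriers lie 2.1 kcal/mol apart; this step is itself among the 285 steps counted.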